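Start at the reacting atoms. In `C[CH:2]=[O:7]`, acetaldehyde, the carbonyl carbon C2 carries a methyl group and a hydrogen, and O7 is bound to C2 alone, by a double bond. In `N[N:4](N)[CH3:8]` the central nitrogen N4 carries three groups: two amino groups and the methyl carbon C8. C8 has three hydrogens, and N4 is its one neighbour beyond them. Neither molecule has a ring, and no atom in either carries a formal charge. The step as drawn: `C[CH:2]=[O:7].N[N:4](N)[CH3:8]>>C[C@@H:2]([O:7][CH3:8])[N:4](N)N`. Steps of two public data sets, computed anew, with the same pattern of forming, breaking and order-changing bonds between the same elements make up its class.

Now the bookkeeping for this step, one bond at a time. The methyl group moves from nitrogen to oxygen: C8-N4 breaks and C8-O7 forms. N4 takes up the carbonyl carbon in place of the methyl group, and that new bond is N4-C2. C2-O7 drops to a single bond. That makes two bonds formed, one broken and one reduced in order, all within the one step, and all of them among the four atoms C2, O7, C8 and N4. The two amino groups stay on N4 throughout, and the hydrogen and the methyl group stay on C2. C8 keeps its three hydrogens. At the saddle point the reacting atoms form a ring of four atoms, running C2, O7, C8, N4 and back to C2.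

The product is `C[C@@H:2]([O:7][CH3:8])[N:4](N)N`. What is new in it: O7 now bears the methyl group, which makes it a methoxy oxygen, and C2 bears four different groups, namely hydrogen, methyl, methoxy and the diamino-substituted N4. C2 is a stereocentre, drawn with one configuration.

Counted from the separated molecules: electronic energies, gas phase, geometries from B3LYP-D3(BJ)/def2-SVP throughout. From M06-2X/def2-TZVP to ωB97M-V/def2-TZVP this step's barrier goes from 61.3 kcal/mol to 60.4 kcal/mol: by -0.9 kcal/mol. That move has a median of -1.0 kcal/mol in its class (121 steps computed alike) and runs from -2.4 kcal/mol to -0.1 kcal/mol in eight of ten: this step lies inside that span. A next step of this class computed alike: its barrier at M06-2X/def2-TZVP plus the class's median, give or take 1.4 kcal/mol, is what to expect at ωB97M-V/def2-TZVP: it held in eight of ten or more of these steps. This step's own sum, 60.3 kcal/mol, misses its barrier at ωB97M-V/def2-TZVP by 0.1 kcal/mol: within the allowance; taken as it is, the barrier at M06-2X/def2-TZVP misses that at ωB97M-V/def2-TZVP by 0.9 kcal/mol; this step is itself among the 121 steps counted.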